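In the first molecule, `Cl[C:5]#[N+:7][N-:3]c1ccccc1`, C5 carries the chlorine atom and is drawn with a triple bond to N7. N7 bears the formal positive charge. N3 bears the formal negative charge and carries the phenyl ring. In the second molecule, `C[C:8]#[C:2]C(F)(F)F`, C8 carries a methyl group and C2 carries a trifluoromethyl group, with a triple bond drawn between them.

Which atoms join? The drawn product, `C[c:8]1[c:5](Cl)[n:7][n:3](-c2ccccc2)[c:2]1C(F)(F)F`, has C5-C8 as one new bond and N3-C2 as the other. Its five-membered ring holds N3, N7, C5, C8 and C2, with chlorine on C5, methyl on C8, trifluoromethyl on C2 and phenyl on N3.

As drawn, from left to right, this step is a 1,3-dipolar cycloaddition of a nitrile imine to an alkyne.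

Where was the geometry found? The saddle point and the minima on both sides were optimised at B3LYP-D3(BJ)/def2-SVP, and every other level here is a single point on those geometries. At the saddle point, the reacting atoms form a ring of five atoms.

How high is the barrier at that level, and how far does the number differ at the others? What does each level give for the reaction energy? Energies are given in electronic energy at B3LYP-D3(BJ)/def2-SVP in the gas phase, unless something else is named, and a barrier is counted from the complex of the two partners.

Which way do the levels built on the geometry's own functional shift the barrier? Opening the series, in electronic energy in the gas phase, the change from B3LYP-D3(BJ)/def2-SVP to B3LYP/6-31G(d)//B3LYP-D3(BJ)/def2-SVP raises the barrier, counted from the complex of the two partners, by 1.4 kcal/mol (this shift includes the effect of dropping the dispersion correction). Next in the series, in electronic energy in the gas phase, the change from B3LYP-D3(BJ)/def2-SVP to B3LYP/def2-SVP//B3LYP-D3(BJ)/def2-SVP raises the barrier, counted from the complex of the two partners, by 2.5 kcal/mol. Then, in electronic energy in the gas phase, the change from B3LYP-D3(BJ)/def2-SVP to B3LYP-D3(BJ)/6-31G(d)//B3LYP-D3(BJ)/def2-SVP lowers the barrier, counted from the complex of the two partners, by 1.1 kcal/mol.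

What does a change of functional do to the barrier? For the first of these levels, in electronic energy in the gas phase, the change from B3LYP-D3(BJ)/def2-SVP to PBE0-D3(BJ)/def2-SVP//B3LYP-D3(BJ)/def2-SVP moves the barrier, counted from the complex of the two partners, by 0.6 kcal/mol, which counts as about the same. Closing the series, in electronic energy in the gas phase, the change from B3LYP-D3(BJ)/def2-SVP to PBE0-D3(BJ)/def2-TZVP//B3LYP-D3(BJ)/def2-SVP moves the barrier, counted from the complex of the two partners, by 0.3 kcal/mol, which counts as about the same.

With each shift settled, how high is the barrier itself at each level?

On the geometries optimised at B3LYP-D3(BJ)/def2-SVP, the saddle point's and those of the minima on both sides, the barrier in electronic energy above the complex of the two partners in the gas phase comes to 6.3 kcal/mol at B3LYP-D3(BJ)/def2-SVP, 7.7 kcal/mol at B3LYP/6-31G(d), 8.9 kcal/mol at B3LYP/def2-SVP, 5.2 kcal/mol at B3LYP-D3(BJ)/6-31G(d), 5.7 kcal/mol at PBE0-D3(BJ)/def2-SVP and 6.7 kcal/mol at PBE0-D3(BJ)/def2-TZVP.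

Now the reaction energies, level by level, from the complex to the product at the other end of the path. For the geometry's own level, the calculation finds a reaction energy in electronic energy between the minima at the two ends of the path at B3LYP-D3(BJ)/def2-SVP in the gas phase that comes to -104.9 kcal/mol. Beside it stand a reaction energy in electronic energy between the minima at the two ends of the path at B3LYP/6-31G(d)//B3LYP-D3(BJ)/def2-SVP in the gas phase that comes to -101.9 kcal/mol and a reaction energy in electronic energy between the minima at the two ends of the path at B3LYP/def2-SVP//B3LYP-D3(BJ)/def2-SVP in the gas phase that comes to -101.3 kcal/mol. Next comes a reaction energy in electronic energy between the minima at the two ends of the path at B3LYP-D3(BJ)/6-31G(d)//B3LYP-D3(BJ)/def2-SVP in the gas phase that comes to -105.5 kcal/mol. The series continues with a reaction energy in electronic energy between the minima at the two ends of the path at PBE0-D3(BJ)/def2-SVP//B3LYP-D3(BJ)/def2-SVP in the gas phase that comes to -116.5 kcal/mol, and it ends with a reaction energy in electronic energy between the minima at the two ends of the path at PBE0-D3(BJ)/def2-TZVP//B3LYP-D3(BJ)/def2-SVP in the gas phase that comes to -110.0 kcal/mol.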